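In the reaction as drawn, `[CH2:5]=[O+:8][O-:9].c1ccc(S[CH:7]=[CH2:4])cc1>>c1ccc(S[C@@H:7]2[CH2:5][O:8][O:9][CH2:4]2)cc1`, a phenylthio group sits on C7 of the alkene, C4 is a methylene end, and C5 of the dipole is a methylene end bonded to O8. As drawn, from left to right, this step is a 1,3-dipolar cycloaddition of a carbonyl oxide to an alkene. The left-hand side holds two molecules. The dipole, `[CH2:5]=[O+:8][O-:9]`, is a chain of three atoms, C5, O8 and O9, with a formal positive charge on the middle atom O8 and a formal negative charge on the terminal oxygen O9. The alkene, `[CH2:4]=[CH:7]Sc1ccccc1`, has its double bond between C7 and C4, and a sulfur atom joins C7 to a benzene ring. The right-hand side holds one molecule, `c1ccc(S[CH:7]2[CH2:5][O:8][O:9][CH2:4]2)cc1`, a five-membered ring of C7, C5, O8, O9 and C4 in which the two oxygens are adjacent and the phenylthio group stands on C7. C5-C7 forms, joining the carbon of the dipole to the alkene carbon that bears sulfur. O9-C4 forms, joining the terminal oxygen to the methylene carbon of the alkene. C5-O8 drops to a single bond, and C7-C4 drops to a single bond. No atom leaves either molecule. The formal charges on O8 and O9 are gone on the product side. Electronic energies in the gas phase are used throughout; a reaction energy is the difference between the separate, relaxed molecules of the two sides; the geometries come from B3LYP-D3(BJ)/def2-SVP and stay the same at both levels. At B3LYP-D3(BJ)/def2-SVP this step's reaction energy is -65.3 kcal/mol; at ωB97M-V/def2-TZVP it is -67.2 kcal/mol; that is a shift of -1.9 kcal/mol. In this class, with 241 steps counted, the shift has its median at -4.2 kcal/mol; -5.1 kcal/mol to -3.0 kcal/mol holds eight of ten; this step is among those counted and lies over that span. For a further step of this class, its reaction energy at B3LYP-D3(BJ)/def2-SVP less 4.2 kcal/mol stands for the one at ωB97M-V/def2-TZVP; the margin is 1.2 kcal/mol, that span's farthest reach from its median; what the margin covers is the shift's spread among the counted steps, not the error of either level. On this step: -65.3 kcal/mol less 4.2 kcal/mol gives -69.5 kcal/mol, where ωB97M-V/def2-TZVP gives -67.2 kcal/mol, 2.3 kcal/mol away, outside the margin.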